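Question: how high is the barrier for splitting `[H]/N=[C:6]1\[CH2:3][N:5]=[C:9](C)[CH2:2]1` into two fragments, and how much does that number move when the level of theory is changed?

Two bonds of the reactant have to break: C2-C9 breaks and C3-C6 breaks. With labels the whole step is `[H]/N=[C:6]1\[CH2:3][N:5]=[C:9](C)[CH2:2]1>>C[C-:9]=[N+:5]=[CH2:3].N=[C:6]=[CH2:2]`. In the reactant the atoms C2, C6, C3, N5 and C9 make up a ring of five, with a methyl group on C9 and an imine nitrogen outside the ring on C6. Cutting the two bonds named divides this ring into two pieces. C9, N5 and C3 leave as `C[C-:9]=[N+:5]=[CH2:3]`, drawn with a negative formal charge on C9 and a positive one on N5. C6 and C2 leave as `N=[C:6]=[CH2:2]`, and they take the outer nitrogen along. In the drawn products C2-C6 rises to a double bond, and C3-N5 rises to a double bond as well. At the saddle point the reacting atoms form a ring of five atoms.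

The saddle point and the minima on both sides of it were optimised at B3LYP-D3(BJ)/def2-SVP in the gas phase; every other level named below is a single point on those geometries. What is open? How high is the climb at the level of the geometries? What do the other three levels make of it? What does the splitting cost from minimum to minimum?

A convention comes before the energies: energies are given in electronic energy at B3LYP-D3(BJ)/def2-SVP in the gas phase, unless something else is named, and a barrier is counted from the minimum at the reactant end of the path.

For the climb from the ring compound to the saddle point, the calculation finds that on the geometries optimised at B3LYP-D3(BJ)/def2-SVP, the saddle point's and those of the minima on both sides, the barrier in electronic energy above the minimum at the reactant end of the path in the gas phase comes to 89.0 kcal/mol at B3LYP-D3(BJ)/def2-SVP, 88.7 kcal/mol at B3LYP/def2-SVP, 94.6 kcal/mol at M06-2X/def2-TZVP and 98.8 kcal/mol at ωB97M-V/def2-TZVP.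

Next come the reaction energies, in the same order of levels. The level of the geometries yields a reaction energy of 73.2 kcal/mol in electronic energy between the minima at the two ends of the path at B3LYP-D3(BJ)/def2-SVP in the gas phase. Leaving the dispersion term out gives a reaction energy of 70.4 kcal/mol in electronic energy between the minima at the two ends of the path at B3LYP/def2-SVP//B3LYP-D3(BJ)/def2-SVP in the gas phase. The third level returns a reaction energy of 76.8 kcal/mol in electronic energy between the minima at the two ends of the path at M06-2X/def2-TZVP//B3LYP-D3(BJ)/def2-SVP in the gas phase. The fourth has a reaction energy of 81.1 kcal/mol in electronic energy between the minima at the two ends of the path at ωB97M-V/def2-TZVP//B3LYP-D3(BJ)/def2-SVP in the gas phase.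

What remains is how each barrier stands against that of the geometries' own level. As for the dispersion term, at B3LYP-D3(BJ)/def2-SVP, in electronic energy, the D3(BJ) dispersion term moves the barrier, counted from the minimum at the reactant end of the path, by 0.4 kcal/mol, which counts as about the same. Set against B3LYP-D3(BJ)/def2-SVP, M06-2X/def2-TZVP//B3LYP-D3(BJ)/def2-SVP raises the barrier, counted from the minimum at the reactant end of the path, by 5.6 kcal/mol, both in electronic energy in the gas phase. Set against B3LYP-D3(BJ)/def2-SVP, ωB97M-V/def2-TZVP//B3LYP-D3(BJ)/def2-SVP raises the barrier, counted from the minimum at the reactant end of the path, by 9.7 kcal/mol, both in electronic energy in the gas phase.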